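Start with the groups on the reacting atoms in `C[C:5](=O)[N:2](C)/[CH:8]=[N:3]/Cc1ccccc1>>C[C:5](=O)[N:3](Cc1ccccc1)/[CH:8]=[N:2]/C`. N2 carries three groups: a methyl group, the acetyl group through its carbonyl carbon C5, and C8. C8 bears one hydrogen and links N2 to N3. N3 carries the benzyl group, whose methylene carbon joins it to the phenyl ring. The step drawn here, read from left to right, is a 1,3-shift of an acyl group between the two nitrogens of an amidine.

What can you read off the two nitrogens in the reactant? N2 has single bonds to all three of its neighbours, while N3 has a double bond to C8 and a single bond to the benzyl methylene carbon. And the acyl carbon? C5 has a double bond to its oxygen, a single bond to the methyl group of the acetyl unit and a single bond to N2.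

Now, which bonds have to change? There are four of them, all around the atoms C5, N2, C8 and N3. C5-N3 forms. C5-N2 breaks. N2-C8 rises to a double bond. C8-N3 drops to a single bond. Which bonds stay as drawn? The carbon-oxygen double bond of the acetyl group, the bond from N2 to its methyl group, the bond from N3 to the benzyl group and the bond from C8 to its hydrogen all appear on both sides.

So what is new in the product? N3 now bears the acetyl group and the benzyl group, and it has a single bond to C8, while N2 bears the methyl group and has a double bond to C8.

Both barriers count from the reactant at its lowest located minimum, at B3LYP-D3(BJ)/def2-SVP in the gas phase, with geometries and harmonic frequencies of that level; in this class one molecule passes through the saddle point. Added here is the change in zero-point energy, the energy that a molecule's vibrations keep even at absolute zero. The barrier goes from 40.0 kcal/mol in electronic energy to 38.2 kcal/mol with zero-point energy: by -1.8 kcal/mol. 59 reactions counted for the class: a median correction of -1.7 kcal/mol, four in five between -2.0 kcal/mol and -1.4 kcal/mol. Among these reactions a correction of -1.7 kcal/mol brought the electronic barrier to the one with zero-point energy, within a margin of 0.3 kcal/mol, in at least four cases in five. For this reaction the median correction gives 38.3 kcal/mol, the computed barrier 38.2 kcal/mol: a gap of 0.1 kcal/mol, inside the margin.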